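`Cl[C:6]([CH:3]=[CH2:4])=[CH2:1].FC[CH:2]=[O:9]`

The question is this: when `C=CC(=C)Cl` closes a ring onto four aldehydes that differ in one group, how high is the barrier in each case, and which other computed quantities can be set beside it?

The answer starts from the drawn structures. The partner that stays the same is the diene `Cl[C:6]([CH:3]=[CH2:4])=[CH2:1]`. It carries chlorine on the inner carbon C6 and has two methylene ends, C1 and C4. C1 is bonded directly to C6, while C3 stands between C6 and C4, so the chlorine sits on the neighbour of C1. The partner that varies is an aldehyde with the carbonyl carbon C2 and the carbonyl oxygen O9. In all four members C2 bears one hydrogen and a methylene carbon, and that methylene carries the group that varies. The group therefore stands one carbon away from C2, and none of the four groups holds a reacting atom.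

The members differ in the atom that the methylene carries. The fluoro member `O=CCF` has a fluorine there. The dimethylcarbamoyl member `CN(C)C(=O)CC=O` has the carbonyl carbon of an amide there, so this molecule holds a second carbonyl group beside the one that reacts. The 4-pyridyl member `O=CCc1ccncc1` and the 3,5-difluorophenyl member `O=CCc1cc(F)cc(F)c1` form a group of their own as drawn: each puts a ring carbon on the methylene. In the first, a ring nitrogen stands across the ring from the point of attachment. In the second, two fluorines stand on the ring, each two ring bonds from the point of attachment.

The reaction, drawn for the fluoro member, is `Cl[C:6]([CH:3]=[CH2:4])=[CH2:1].FC[CH:2]=[O:9]>>FC[C@@H:2]1[CH2:1][C:6](Cl)=[CH:3][CH2:4][O:9]1`. Two bonds form, C1-C2 and C4-O9, and the reacting atoms form a ring of six atoms at the transition state. As drawn, C2-O9 drops to a single bond, C1-C6 drops to a single bond, C3-C4 drops to a single bond and C6-C3 rises to a double bond. The product of this member is `FC[C@@H:2]1[CH2:1][C:6](Cl)=[CH:3][CH2:4][O:9]1`. In each product the methylene with its group hangs on C2 of the new ring, and the chlorine stays on C6.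

Where should the barriers fall? The forecaster reasoned that the aldehyde would be the electron-poor partner. The forecaster argued that the group next to C2 would tune the barrier mainly through its pull on electron density at the carbonyl. The forecaster thought that size and soft contacts with the diene would matter as well. The forecaster expected that the fluoro member would have the lowest barrier, with the strongest and most direct inductive pull of the set from a small atom. The amide carbonyl should withdraw less sharply than fluorine, and its size should cost a little, so the dimethylcarbamoyl member should come second. The two aryl members should act through their methylene as a weaker relay. The forecaster judged that the 3,5-difluorophenyl ring would be the larger and more polarizable of the two, and that its contacts with the diene would partly offset its withdrawal, so that it would come third. The forecaster expected that the 4-pyridyl ring would give less of that contact, and that this member would have the highest barrier of all.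

Now the energies. Unless something else is named, barriers are counted from the separated molecules and given in electronic energy, in the gas phase, at ωB97M-V/def2-TZVP//B3LYP-D3(BJ)/def2-SVP. The blind forecast that the barriers would rise in the order the fluoro member, the dimethylcarbamoyl member, the 3,5-difluorophenyl member and the 4-pyridyl member holds as far as the calculation tells them apart: in rising order of the barrier in electronic energy above the separated molecules at ωB97M-V/def2-TZVP//B3LYP-D3(BJ)/def2-SVP in the gas phase: the fluoro member, 21.2 kcal/mol, and the dimethylcarbamoyl member, 21.4 kcal/mol, about the same; the 4-pyridyl member, 22.8 kcal/mol, and the 3,5-difluorophenyl member, 23.8 kcal/mol, about the same. Across the series the calculation finds a range of 2.6 kcal/mol between the lowest and the highest value of the barrier in electronic energy above the separated molecules at ωB97M-V/def2-TZVP//B3LYP-D3(BJ)/def2-SVP in the gas phase in the series.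

Does the reaction energy change along with the barrier? In rising order of the reaction energy in electronic energy between the separate, relaxed molecules of the two sides at ωB97M-V/def2-TZVP//B3LYP-D3(BJ)/def2-SVP in the gas phase: the fluoro member, -30.8 kcal/mol, and the 3,5-difluorophenyl member, -30.5 kcal/mol, and the 4-pyridyl member, -30.2 kcal/mol, and the dimethylcarbamoyl member, -30.0 kcal/mol, about the same.

What do the forming bonds look like in the optimised saddle points? At the carbon end of the new ring, in rising order of the length of C1-C2 at the transition state: the 3,5-difluorophenyl member, 2.00 Å, and the fluoro member, 2.02 Å, and the dimethylcarbamoyl member, 2.03 Å, about the same; the 4-pyridyl member, 2.07 Å. At the oxygen end, in rising order of the length of C4-O9 at the transition state: the 4-pyridyl member, 2.02 Å, and the dimethylcarbamoyl member, 2.02 Å, about the same; the fluoro member, 2.08 Å, and the 3,5-difluorophenyl member, 2.09 Å, about the same.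

How far have these bonds come? That question needs a measure, and the bond orders are of Wiberg's kind, in the IAO basis, at B3LYP-D3(BJ)/def2-SVP. The transition state is central in all four members. For the pair of forming bonds, the two forming bonds have made 40% of their change in bond order on average at the transition state of the fluoro member, and the two forming bonds have made 41% of their change in bond order on average at the transition state of the 4-pyridyl member. In the remaining two members, the two forming bonds have made 43% of their change in bond order on average at the transition state of the dimethylcarbamoyl member, and the two forming bonds have made 42% of their change in bond order on average at the transition state of the 3,5-difluorophenyl member.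

How evenly do the two forming bonds change? Here the calculation gives a synchronicity of 0.82 at the transition state of the fluoro member and a synchronicity of 0.88 at the transition state of the 4-pyridyl member. Beside them stand a synchronicity of 0.87 at the transition state of the dimethylcarbamoyl member and a synchronicity of 0.79 at the transition state of the 3,5-difluorophenyl member.

Bond by bond, C1-C2 has covered 50% of the way to its product bond order at the transition state of the 3,5-difluorophenyl member, and C4-O9 has covered 33% of the way to its product bond order. At the transition state of the 3,5-difluorophenyl member, C1-C2 is further along than C4-O9.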